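In `C[C:2]1=[CH:5][CH2:9][CH:4]=[C:3](c2ccoc2)[CH2:11]1>>C[c:2]1[cH:5][cH:9][cH:4][c:3](-c2ccoc2)[cH:11]1.[H][H]`, H9-H11 forms. H9-C9 breaks, and C11-H11 breaks. As drawn, from left to right, this step is a loss of dihydrogen from a cyclohexa-1,4-diene to an arene. The reactant is a six-membered carbocycle with two ring double bonds, a methyl group and a furan ring as substituents. Its double bonds are C5-C2 and C3-C4, and two methylene carbons, C9 and C11, stand between them, opposite each other in the ring. C9 is bonded to C5 and C4, each of which carries one hydrogen. C11 is bonded to C2 and C3, which carry the substituents and no hydrogen: the methyl group stands on C2 and the furan ring on C3. The furan ring is attached through a carbon that has no bond to its oxygen. The product side holds two molecules. One is dihydrogen, made of H9 from C9 and H11 from C11. The other is a benzene ring with the methyl group on C2 and the furan ring on C3, and C11 lies between these two carbons. C9 and C11 each carry one hydrogen in this arene.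
The comparison is of electronic energies in the gas phase; the geometries come from B3LYP-D3(BJ)/def2-SVP and stay the same at both levels; each reaction energy is taken between the separate, relaxed molecules of the two sides. This step's reaction energy is -0.3 kcal/mol at B3LYP/def2-SVP and 1.1 kcal/mol at B3LYP-D3(BJ)/def2-SVP, a shift of +1.4 kcal/mol; the two levels give the reaction energy opposite signs. Over 117 counted steps of this class, the median shift is +1.3 kcal/mol, with eight of ten between +1.2 kcal/mol and +1.9 kcal/mol; this step, one of those counted, lies inside that span. Given a further step of the class, the reaction energy at B3LYP-D3(BJ)/def2-SVP is estimated as the one at B3LYP/def2-SVP plus 1.3 kcal/mol, allowing 0.6 kcal/mol, as far as that span reaches from the median; what the margin covers is the shift's spread among the counted steps, not the error of either level. Applied to this step, the rule turns -0.3 kcal/mol into 1.0 kcal/mol (plus 1.3 kcal/mol); the calculation at B3LYP-D3(BJ)/def2-SVP has 1.1 kcal/mol, a gap of 0.1 kcal/mol, inside the margin.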